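`CC(=O)Oc1ccccc1-[c:3]1[n:6][n:9][n:4](C)[n:5]1`

C3-N6 and N4-N9 are the two bonds you have to break in this reaction: `CC(=O)Oc1ccccc1-[c:3]1[n:6][n:9][n:4](C)[n:5]1>>CC(=O)Oc1ccccc1[C:3]#[N+:5][N-:4]C.[N:6]#[N:9]`. As drawn, from left to right, this step is a loss of dinitrogen from a 2,5-disubstituted tetrazole to a nitrile imine. And what do you have to make? No bond forms here between atoms that were apart; what you make is a change in two bonds that exist already, C3-N5 and N9-N6.

Let us begin on the left. What is the reactant? Look at the tetrazole ring of `CC(=O)Oc1ccccc1-[c:3]1[n:6][n:9][n:4](C)[n:5]1`: a ring of five atoms, one carbon and four nitrogens. Walk around it and you go from C3 to N6, on to N9, on to N4, on to N5 and back to C3.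

What sits on these atoms beyond the ring? C3 carries a benzene ring, and N4 carries a methyl group. N5, N6 and N9 carry no substituent. On the benzene ring, the carbon next to the one joined to C3 bears the oxygen of an ester group, an acetyl ester. No bond of that ester group changes: you find it drawn unchanged on both sides.

What do the two breaks leave you with? The ring opens and two molecules stand on the right. N6 and N9 leave as `N#N`, dinitrogen, joined to each other by a triple bond and to nothing else. The other product is the open chain `C[N-:4][N+:5]#[C:3]c1ccccc1OC(C)=O`. In it, C3 has a triple bond to N5, which bears a formal positive charge, and N4 bears a formal negative charge.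

Barriers from the reactant at its lowest located minimum, in electronic energy, in the gas phase, on geometries optimised at B3LYP-D3(BJ)/def2-SVP. -4.3 kcal/mol: by so much this step's barrier moves from B3LYP-D3(BJ)/def2-SVP, 43.7 kcal/mol, to B3LYP-D3(BJ)/def2-TZVP, 39.4 kcal/mol. The 125 steps of its class computed alike show -3.5 kcal/mol in the median for that change, eight of ten between -3.8 kcal/mol and -3.2 kcal/mol: this step lies under the lower end of that span. For a next step of this class computed alike: add the class's median to the barrier at B3LYP-D3(BJ)/def2-SVP and allow for 0.3 kcal/mol: so near the sum came to the barrier at B3LYP-D3(BJ)/def2-TZVP in eight of ten or more of these steps. For this step the sum did not come within the allowance: 40.2 kcal/mol, 0.8 kcal/mol from its barrier at B3LYP-D3(BJ)/def2-TZVP.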